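In `C[C:3](C)=[S+:5][O-:7]`, C3 carries two methyl groups and a double bond to S5; S5 bears a positive formal charge and is joined to O7, which bears a negative one. In the alkyne `CC(C)(C)C[C:9]#[CH:8]`, C8 is the terminal carbon and carries a hydrogen, while C9 carries a methylene group attached to a tert-butyl group. The step as drawn is `C[C:3](C)=[S+:5][O-:7].CC(C)(C)C[C:9]#[CH:8]>>CC(C)(C)C[C:9]1=[CH:8][C:3](C)(C)[S:5][O:7]1`. The step drawn here, read from left to right, is a 1,3-dipolar cycloaddition of a sulfine (a thiocarbonyl oxide) to an alkyne. Two bonds form, C3-C8 and O7-C9, and a five-membered ring closes that contains C3, S5, O7, C9 and C8. C3-S5 drops to a single bond, and C8-C9 is drawn as a double bond in the ring. How high is the saddle point on the way to this ring? Which kind of energy does a quoted height belong to, and from which starting point is it counted?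

Energies are given in electronic energy at ωB97M-V/def2-TZVP//B3LYP-D3(BJ)/def2-SVP in the gas phase, unless something else is named, and a barrier is counted from the separated molecules. The calculation places the saddle point at a barrier in electronic energy above the separated molecules at ωB97M-V/def2-TZVP//B3LYP-D3(BJ)/def2-SVP in the gas phase that comes to 23.2 kcal/mol. The first correction to this bare number brings a barrier in electronic energy with zero-point energy above the separated molecules at ωB97M-V/def2-TZVP//B3LYP-D3(BJ)/def2-SVP in the gas phase that comes to 23.9 kcal/mol. Enthalpy comes next, with a barrier in enthalpy above the separated molecules at ωB97M-V/def2-TZVP//B3LYP-D3(BJ)/def2-SVP in the gas phase that comes to 23.5 kcal/mol. The step to free energy brings a barrier in free energy (harmonic, 1 atm) above the separated molecules at ωB97M-V/def2-TZVP//B3LYP-D3(BJ)/def2-SVP in the gas phase that comes to 36.6 kcal/mol. A separate treatment of the low modes yields a barrier in free energy (low modes after Grimme, 1 atm) above the separated molecules at ωB97M-V/def2-TZVP//B3LYP-D3(BJ)/def2-SVP in the gas phase that comes to 37.5 kcal/mol. The standard state of a free energy for dissolved molecules is the unit molar concentration, in place of the gas at unit pressure. With that standard state, the two treatments give a barrier in free energy (harmonic, 1 M) above the separated molecules at ωB97M-V/def2-TZVP//B3LYP-D3(BJ)/def2-SVP in the gas phase that comes to 34.7 kcal/mol and a barrier in free energy (low modes after Grimme, 1 M) above the separated molecules at ωB97M-V/def2-TZVP//B3LYP-D3(BJ)/def2-SVP in the gas phase that comes to 35.6 kcal/mol.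

The two partners also form a complex, which offers a second starting point for the count. From there, the calculation arrives at a barrier in electronic energy above the complex of the two partners at ωB97M-V/def2-TZVP//B3LYP-D3(BJ)/def2-SVP in the gas phase that comes to 29.2 kcal/mol. At the smaller basis, counted from the complex of the two partners the barrier in electronic energy at B3LYP-D3(BJ)/def2-SVP in the gas phase is 8.8 kcal/mol higher than counted from the separated molecules. One caution: in a basis of this size each partner borrows the other's basis functions once the two are close, which lowers the complex and the transition state by a few kcal/mol against the separated molecules (basis-set superposition). The free-energy counterpart from the complex is a barrier in free energy (harmonic, 1 atm) above the complex of the two partners at ωB97M-V/def2-TZVP//B3LYP-D3(BJ)/def2-SVP in the gas phase that comes to 31.7 kcal/mol.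

The path ends in the ring. The step has a -39.7 kcal/mol reaction energy in electronic energy between the minima at the two ends of the path at ωB97M-V/def2-TZVP//B3LYP-D3(BJ)/def2-SVP in the gas phase. The geometry level gives a -48.0 kcal/mol reaction energy in electronic energy between the minima at the two ends of the path at B3LYP-D3(BJ)/def2-SVP in the gas phase.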